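`O=C1N[C@H](O)[C@H](c2c(Br)[nH]c3ccc(Br)cc23)n2c1c(Br)c(Br)[c:2]2[Br:4].[Cu:3]<-1([O:1]C)<-[n]2ccc(cc2-c2cc(C(C)(C)C)cc[n]12)C(C)(C)C`

Start with the organic partner, and ask where it is bound. It is a five-membered ring with one nitrogen, fused through that nitrogen to a six-membered amide ring that also carries a hydroxyl group and a brominated bicyclic group. Look at C2: it is bonded to the ring nitrogen and to Br4, and further bromines sit on the ring carbons beyond it. C2 is the atom through which this partner ends up bound to Cu3.

`O=C1N[C@H](O)[C@H](c2c(Br)[nH]c3ccc(Br)cc23)n2c1c(Br)c(Br)[c:2]2[Br:4].[Cu:3]<-1([O:1]C)<-[n]2ccc(cc2-c2cc(C(C)(C)C)cc[n]12)C(C)(C)C>>[Cu:3]<-1([O:1]C)([Br:4])([c:2]2c(c(Br)c3n2[C@H]([C@@H](O)NC3=O)c2c3c(ccc(Br)c3)[nH]c2Br)Br)<-[n]2ccc(C(C)(C)C)cc2-c2[n]1ccc(C(C)(C)C)c2`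

As drawn, the step is an oxidative addition of an aryl halide to a neutral copper complex. What sits on the metal? The ligands of Cu3 at the start include di-tert-butylbipyridine and methoxide. You can read O1 as the atom that holds the methoxide on Cu3, and the chelate holds on through both of its ring nitrogens. Behind both energies and geometries stands OrbMol v2 (a neural network potential). How do the partners lie? The two molecules lie together as one complex at the start, and at the start the aryl halide lies beside the complex and is not bound to Cu3, so the barrier holds its whole approach. Which bonds are at stake? In the drawing Cu3-C2 and Cu3-Br4 form, and C2-Br4 breaks.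

The forecaster had the structures, the type of step, the method and a remark on the start, and no number. The forecaster judged the metal electron-rich, fed by the strongly donating methoxide and the neutral chelate, but it reasoned that copper gives up its electrons reluctantly, which made insertion much harder than on nickel or palladium. It reasoned that the ring bromines and the amide carbonyl withdrew density, weakening C2-Br4 and lowering the acceptor orbital. It expected crowding on both sides of C2 to cost some strain, and it noted that any favourable contact in the first minimum had to be lost as well. It pictured a late saddle point, with Cu3 reaching C2 and Br4 together, Cu3-C2 nearly formed and C2-Br4 well stretched. It judged the product a crowded centre with weak bonds and nothing around it to stabilise separated charge, and it therefore placed the second minimum clearly above the first and called the barrier high but accessible.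

What did the calculation find? OrbMol v2 aims to copy ωB97M-V/def2-TZVPD, and a small network trained at this level on like steps corrected its electronic energies. All three points were calculated with paired spins, as a singlet. Energies are gas-phase electronic energy, counted from the starting minimum. This step has a 24.0 kcal/mol barrier. The barrier counts from a single arrangement and conformer of the partners, and a lower one is not ruled out. The guess for the barrier, 29.0 kcal/mol, turned out 5.0 kcal/mol too high.

And where does the step end? The second minimum sits 15.7 kcal/mol above the first, and the guess for the end minus the start, 14.0 kcal/mol, ended up 1.7 kcal/mol too low.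

Now turn to the bonds, and take the breaking one first. C2-Br4 goes from 1.86 Å in the first minimum to 2.15 Å at the transition state and to 2.85 Å in the second minimum, and for C2-Br4 in the transition structure the guess stood at 2.25 Å, 0.10 Å too long. What about the new bond to carbon? At the saddle point Cu3-C2 is 2.01 Å, in the second minimum 1.89 Å, and the guess of 2.02 Å for Cu3-C2 at the saddle point was 0.01 Å too long. And the new bond to bromine? Cu3-Br4 moves from 2.37 Å at the saddle point to 2.30 Å in the second minimum. The angle C2-Cu3-Br4 runs from 58° at the saddle to 85° in the second minimum, and the angle O1-Cu3-C2 is 98° at the saddle point and 87° in the second minimum. What happens on the oxygen? At the transition state Cu3-O1 is 1.95 Å, in the second minimum 1.86 Å. And the chelate, once you reach the end? Cu3 holds one nitrogen of the chelating ligand only loosely at the end.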